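`C[S@@:4]([CH2:1][C:2](Cl)=[CH2:3])=[N:7]C(=O)c1ccc(C(F)(F)F)cc1`

Let us start with what sits around the reacting atoms. Sulfur S4 carries a methyl group, the methylene carbon C1, and N7, drawn with a double bond to sulfur. C1 is joined to C2, which bears the chlorine, and C2 has a double bond to the methylene end C3. N7 carries a benzoyl group, with a trifluoromethyl group on the ring opposite the carbonyl.

We write the step out: `C[S@@:4]([CH2:1][C:2](Cl)=[CH2:3])=[N:7]C(=O)c1ccc(C(F)(F)F)cc1>>C[S:4][N:7](C(=O)c1ccc(C(F)(F)F)cc1)[CH2:3][C:2](Cl)=[CH2:1]`.

The step drawn here, read from left to right, is a [2,3] rearrangement of an allyl sulfilimine to an N-allyl sulfenamide.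

Reading the two sides against each other, C3-N7 forms and C1-S4 breaks. In the same step, C2-C1 rises to a double bond, and C3-C2 and S4-N7 each drop to a single bond. The methyl group stays on sulfur, and sulfur stays joined to nitrogen.

How high is the saddle point between these two structures? What is the energy of the product against the reactant? And how far do those two numbers differ from level to level?

We have one set of structures: the saddle point and the minima on both sides were optimised at B3LYP-D3(BJ)/def2-SVP, and every other level here is a single point on those geometries. What follows is electronic energy at B3LYP-D3(BJ)/def2-SVP in the gas phase, with each barrier counted from the reactant at its lowest located minimum, wherever nothing else is named. The calculation gives a barrier of 18.3 kcal/mol in electronic energy above the reactant at its lowest located minimum at B3LYP-D3(BJ)/def2-SVP in the gas phase. For the whole step we write down a reaction energy of -22.1 kcal/mol in electronic energy between the reactant and the product, each at its lowest located minimum at B3LYP-D3(BJ)/def2-SVP in the gas phase.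

We begin the tour with the level that leaves out the dispersion term. On the board goes a barrier of 19.9 kcal/mol in electronic energy above the reactant at its lowest located minimum at B3LYP/def2-SVP//B3LYP-D3(BJ)/def2-SVP in the gas phase. Beside it stands a reaction energy of -20.8 kcal/mol in electronic energy between the reactant and the product, each at its lowest located minimum at B3LYP/def2-SVP//B3LYP-D3(BJ)/def2-SVP in the gas phase. At B3LYP-D3(BJ)/def2-SVP, in electronic energy, the D3(BJ) dispersion term lowers the barrier, counted from the reactant at its lowest located minimum, by 1.6 kcal/mol.

Now another functional on the same basis set. Here we note a barrier of 21.8 kcal/mol in electronic energy above the reactant at its lowest located minimum at PBE0-D3(BJ)/def2-SVP//B3LYP-D3(BJ)/def2-SVP in the gas phase. The step itself comes out with a reaction energy of -21.9 kcal/mol in electronic energy between the reactant and the product, each at its lowest located minimum at PBE0-D3(BJ)/def2-SVP//B3LYP-D3(BJ)/def2-SVP in the gas phase. With B3LYP-D3(BJ)/def2-SVP as the reference, PBE0-D3(BJ)/def2-SVP//B3LYP-D3(BJ)/def2-SVP gives a barrier, counted from the reactant at its lowest located minimum, that is 3.5 kcal/mol higher, in electronic energy in the gas phase.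

Next the basis set changes as well. We write a barrier of 24.1 kcal/mol in electronic energy above the reactant at its lowest located minimum at M06-2X/6-311+G(d,p)//B3LYP-D3(BJ)/def2-SVP in the gas phase. Next to it goes a reaction energy of -20.6 kcal/mol in electronic energy between the reactant and the product, each at its lowest located minimum at M06-2X/6-311+G(d,p)//B3LYP-D3(BJ)/def2-SVP in the gas phase. With B3LYP-D3(BJ)/def2-SVP as the reference, M06-2X/6-311+G(d,p)//B3LYP-D3(BJ)/def2-SVP gives a barrier, counted from the reactant at its lowest located minimum, that is 5.8 kcal/mol higher, in electronic energy in the gas phase.

We keep that basis set and take one more functional. The calculation now has a barrier of 24.6 kcal/mol in electronic energy above the reactant at its lowest located minimum at ωB97X-D/6-311+G(d,p)//B3LYP-D3(BJ)/def2-SVP in the gas phase. For the step we add a reaction energy of -20.3 kcal/mol in electronic energy between the reactant and the product, each at its lowest located minimum at ωB97X-D/6-311+G(d,p)//B3LYP-D3(BJ)/def2-SVP in the gas phase. With B3LYP-D3(BJ)/def2-SVP as the reference, ωB97X-D/6-311+G(d,p)//B3LYP-D3(BJ)/def2-SVP gives a barrier, counted from the reactant at its lowest located minimum, that is 6.3 kcal/mol higher, in electronic energy in the gas phase.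

Last, we keep that functional and swap the basis set. The board gets a barrier of 27.3 kcal/mol in electronic energy above the reactant at its lowest located minimum at ωB97X-D/def2-TZVP//B3LYP-D3(BJ)/def2-SVP in the gas phase. Under it we write a reaction energy of -15.7 kcal/mol in electronic energy between the reactant and the product, each at its lowest located minimum at ωB97X-D/def2-TZVP//B3LYP-D3(BJ)/def2-SVP in the gas phase. With B3LYP-D3(BJ)/def2-SVP as the reference, ωB97X-D/def2-TZVP//B3LYP-D3(BJ)/def2-SVP gives a barrier, counted from the reactant at its lowest located minimum, that is 9.0 kcal/mol higher, in electronic energy in the gas phase.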